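Two bonds have to be made in `C[N-:8][N+:9]#[C:3]c1ccccc1F.FC(F)(F)[C:4]#[N:7]>>C[n:8]1[n:9][c:3](-c2ccccc2F)[n:7][c:4]1C(F)(F)F`: C3-N7 and N8-C4. None is drawn as broken. On the left, N8 is drawn as the anionic nitrogen and bears the methyl group, N9 is drawn as the cationic nitrogen, and C3 is joined to N9 by a triple bond and bears the fluorinated benzene ring. The atoms N8, N9 and C3 make up a chain of three. In the other molecule, C4 bears the trifluoromethyl group and is joined to N7 by a triple bond. The pair C4 and N7 spans the two ends of the chain, with C4 going to N8 and N7 going to C3. On the right, N8, N9, C3, N7 and C4 stand in one ring. There C3 holds the fluorinated benzene ring, C4 the trifluoromethyl group and N8 the methyl group, while N9 and N7 hold no substituent. Neither sign of the left-hand drawing remains on a ring atom. As drawn, from left to right, this step is a 1,3-dipolar cycloaddition of a nitrile imine to a cyano group.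

Two conventions come first. The level is B3LYP-D3(BJ)/def2-SVP in the gas phase, the energies are given in electronic energy and a barrier is counted from the complex of the two partners, unless something else is named. Bond orders are Wiberg bond orders in the IAO basis and charges are IAO charges.

C3 and N8 lie in the one molecule, N7 and C4 in the other. The pairs to watch are C3 with N7 and N8 with C4, the atoms that are bonded in the ring. 3% of the way along the stretch of the path in which the bonds change, the electronic energy at B3LYP-D3(BJ)/def2-SVP in the gas phase lies 2.7 kcal/mol above the complex of the two partners; C3-N7 measures 2.62 Å (bond order 0.06), N8-C4 measures 2.39 Å (0.12).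

Where does the transition state lie? The transition state is reached at 29% of the stretch of the path in which the bonds change.

What do C3-N7 and N8-C4 measure at that place? 29% of the way along the stretch of the path in which the bonds change, the electronic energy at B3LYP-D3(BJ)/def2-SVP in the gas phase lies 4.3 kcal/mol above the complex of the two partners; C3-N7 measures 2.38 Å (bond order 0.17), N8-C4 measures 2.14 Å (0.26).

How high is that transition state? The calculation gives a barrier that comes to 4.3 kcal/mol in electronic energy above the complex of the two partners at B3LYP-D3(BJ)/def2-SVP in the gas phase. Beside it stands a barrier that comes to 5.0 kcal/mol in electronic energy above the complex of the two partners at ωB97M-V/def2-TZVP//B3LYP-D3(BJ)/def2-SVP in the gas phase.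

How far have the two forming bonds come in bond order at the transition state? At the transition state the two forming bonds stand, on average, at 16% of their change in bond order; under 40% counts as early and over 60% as late, so it is early; the per cent of the stretch measures something else, the place on the way. The path has a single stage.

In the ring, N7 stands between C3 and C4, and N8 stands between C4 and N9. The bonds to look at are C3-N7 and N8-C4. 96% of the way along the stretch of the path in which the bonds change, the electronic energy at B3LYP-D3(BJ)/def2-SVP in the gas phase lies 59.3 kcal/mol below the complex of the two partners; C3-N7 measures 1.50 Å (bond order 1.16), N8-C4 measures 1.41 Å (1.19). From the point at 96% of that stretch the energy has 24.7 kcal/mol yet to fall to the minimum at the product end of the path. The calculation finds a -84.0 kcal/mol reaction energy in electronic energy between the minima at the two ends of the path at B3LYP-D3(BJ)/def2-SVP in the gas phase.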